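`CC[C:8]#[N+:1][O-:7].FC(F)(F)[C:3]#[CH:5]>>CC[c:8]1[n:1][o:7][c:3](C(F)(F)F)[cH:5]1`

`CC[C:8]#[N+:1][O-:7].C[C:3]#[CH:5]>>CC[c:8]1[n:1][o:7][c:3](C)[cH:5]1`

As drawn, from left to right, either reaction is a 1,3-dipolar cycloaddition of a nitrile oxide to an alkyne.

The trifluoromethyl member and the methyl member start from one and the same nitrile oxide, in which an ethyl group sits on C8, C8 is triply bonded to N1, and N1 carries O7; as drawn, N1 bears a positive formal charge and O7 a negative one. The alkyne partner keeps its frame from one member to the other: C3 and C5 are joined by a triple bond, and C5 carries a hydrogen. In both reactions two bonds form, C8-C5 and O7-C3. C8-N1 and C5-C3, triple in the reactants, are drawn in the product as bonds of a ring, and the formal charges are gone. The one group that is changed stands on C3: a trifluoromethyl group in the trifluoromethyl member, a methyl group in the methyl member, where the alkyne is propyne. It is attached directly to an atom that gains a new bond, O7-C3, and it stays outside the ring. Each product is an isoxazole, a five-membered ring running C8, N1, O7, C3, C5, with the ethyl group on C8, hydrogen on C5 and the changed group on C3.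

Either member's barrier starts from the separated molecules; at 1.0 kcal/mol or less a gap counts as too close to call; the energies at both levels rest on the geometries optimised at B3LYP-D3(BJ)/def2-SVP; the barriers are given in electronic energy, in the gas phase.

The trifluoromethyl member comes to a barrier of 13.6 kcal/mol at B3LYP/def2-SVP, the methyl member to one of 15.6 kcal/mol; the trifluoromethyl member's is the lower by 2.0 kcal/mol.

At B3LYP-D3(BJ)/def2-SVP one finds a barrier of 8.5 kcal/mol for the trifluoromethyl member and of 10.7 kcal/mol for the methyl member: the trifluoromethyl member has the lower barrier, by 2.2 kcal/mol.

The trifluoromethyl member's barrier moves by -5.1 kcal/mol from B3LYP/def2-SVP to B3LYP-D3(BJ)/def2-SVP, the methyl member's by -4.9 kcal/mol; with its sign, as the methyl member's barrier less the trifluoromethyl member's, the gap reads +2.0 kcal/mol and then +2.2 kcal/mol: a move of 0.2 kcal/mol.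

With 244 pairs of 171 reactions of this class counted, the same change of level moves a barrier by 6.4 kcal/mol in the median and a pair's gap by 0.4 kcal/mol, sizes without sign; eight of ten gaps move by 1.0 kcal/mol or less; 134 of the pairs have a gap that is called at B3LYP/def2-SVP: at B3LYP-D3(BJ)/def2-SVP the order is kept in 115 of these, turned round in none and too close to call in 19; the class's count takes in this pair too.

As for a further pair of this class, take the gap at B3LYP/def2-SVP as the estimate of the gap at B3LYP-D3(BJ)/def2-SVP, usually to within 1.0 kcal/mol; the barriers themselves move at least twice as far: 6.4 kcal/mol in the median against 0.4 kcal/mol; none of these numbers says how accurate either level is.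

Worked on this pair: a move of 0.2 kcal/mol, within the allowance of 1.0 kcal/mol; the trifluoromethyl member has the lower barrier at B3LYP/def2-SVP and at B3LYP-D3(BJ)/def2-SVP alike: the order holds.

How often such an estimate holds was counted on some computed cases of the class; for further cases it may hold less often.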